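The forecaster saw the structures, the bonds that change, the level, the medium and the question, and it saw no number of the calculation. The step is drawn as `N1(c2ccc(/C=C/C(=O)c3c(OC)cc(c([c:3]3[O-:6])C3CCN(C)CC3)OC)cc2)CCN(C)CC1.[CH2:5]([Br:8])c1ccc(F)cc1>>N1(C)CCC(CC1)c1c(cc(OC)c(C(=O)/C=C/c2ccc(N3CCN(C)CC3)cc2)[c:3]1[O:6][CH2:5]c1ccc(cc1)F)OC.[Br-:8]`. The change drawn is a halide displacement at carbon by an aryloxide.

In the substrate, O6 carries the formal negative charge and is bonded to the ring carbon C3. In the fluorobenzyl bromide, C5 is a methylene carbon joined to Br8 and to the fluorinated ring. O6-C5 forms and C5-Br8 breaks, and bromide appears on the product side as the anion.

The forecaster judged O6 a moderate nucleophile because its charge would be spread into the ring and the neighbouring carbonyl. It reasoned that the two large groups flanking O6 would hinder approach. Against this, C5 should be activated by conjugation with its aryl ring, and bromide should be an excellent leaving group. The forecaster concluded with a single figure for the barrier from these factors. The forecaster reasoned that the step should be clearly exothermic because a localized bromide would form from a strongly basic oxygen anion. That would point to a somewhat early transition state. C5-Br8 should stretch moderately, and the forecaster expected O6-C5 to remain long. The forecaster assumed a loose benzylic transition state, which would support fairly long values.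

Both energies and geometries rest on OrbMol v2, a neural network potential. The zero is the complex of the two partners, with gas-phase free energy (1 atm, 298 K, low modes treated after Grimme), except where stated. The calculation arrives at an 18.4 kcal/mol barrier. The blind guess of 13.0 kcal/mol for the barrier lies 5.4 kcal/mol under the calculated value. The barrier belongs to a single initial conformer.

The geometry of the saddle point comes next. Charges and Wiberg bond orders stem from GFN2-xTB. The two drawn bonds show an O6-C5 bond order of 0.33 at the saddle and a C5-Br8 bond order of 0.45. The link between the oxygen and its ring carries a C3-O6 bond order of 1.30. The reacting centre has O6-C5-Br8 at 170° in the transition state.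

Now the lengths of the carbon-oxygen bond. The product shows O6-C5 measuring 1.44 Å at the product end of the path; the saddle point shows O6-C5 of length 2.01 Å at the saddle. The guess of 2.07 Å for O6-C5 is 0.06 Å longer than the calculated value.

For the carbon-bromine bond, the reactant side shows C5-Br8 measuring 1.98 Å at the path's reactant end; the saddle point shows C5-Br8 of length 2.51 Å in the transition structure. The forecast of 2.33 Å for C5-Br8 is 0.18 Å shorter than the calculated value. The potential approximates ωB97M-V/def2-TZVPD.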